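Two bonds have to be made in `C[CH:3]=[N+:7]=[N-:6].CCO[C:8]1=[CH:4]CCC1>>CCO[C@@:8]12CCC[C@@H:4]1[C@H:3](C)[N:7]=[N:6]2`: C3-C4 and N6-C8. No bond has to be broken outright. C4-C8 drops to a single bond, and C3-N7 drops to a single bond as well. As drawn, from left to right, this step is a 1,3-dipolar cycloaddition of a diazo compound to an alkene.

In the diazo compound `C[CH:3]=[N+:7]=[N-:6]`, C3 carries a methyl group and one hydrogen and is joined to N7, the central nitrogen, with N6 at the end of the chain. In the alkene `CCO[C:8]1=[CH:4]CCC1`, C8 carries the ethoxy group, C4 carries one hydrogen, and both atoms belong to a five-membered carbon ring. The new bonds therefore link the carbon end of the diazo compound to the hydrogen-bearing alkene carbon, and the terminal nitrogen to the carbon with the ethoxy group. The product `CCO[C@@:8]12CCC[C@@H:4]1[C@H:3](C)[N:7]=[N:6]2` holds two five-membered rings sharing C4-C8: the original carbon ring and a new ring of C3, C4, C8, N6 and N7. At the saddle point of this step, the reacting atoms form a ring of five atoms.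

That saddle point and the minima on both sides were optimised at B3LYP-D3(BJ)/def2-SVP in the gas phase, and every other level here is a single point on those structures. How high is the barrier at the geometry's own level? What do the other levels give for these structures, and how far does each stand from the geometry's own level?

Unless something else is named, barriers are counted from the separated molecules and given in electronic energy, in the gas phase, at B3LYP-D3(BJ)/def2-SVP. The geometry's own level returns a barrier that comes to 14.6 kcal/mol in electronic energy above the separated molecules at B3LYP-D3(BJ)/def2-SVP in the gas phase. With another basis set, on the same geometries, the calculation gives a barrier that comes to 13.4 kcal/mol in electronic energy above the separated molecules at B3LYP-D3(BJ)/6-31G(d)//B3LYP-D3(BJ)/def2-SVP in the gas phase. The next functional in line yields a barrier that comes to 17.0 kcal/mol in electronic energy above the separated molecules at PBE0-D3(BJ)/def2-TZVP//B3LYP-D3(BJ)/def2-SVP in the gas phase. Another single point arrives at a barrier that comes to 20.8 kcal/mol in electronic energy above the separated molecules at M06-2X/def2-TZVP//B3LYP-D3(BJ)/def2-SVP in the gas phase. The two remaining levels begin with a barrier that comes to 20.8 kcal/mol in electronic energy above the separated molecules at ωB97X-D/def2-TZVP//B3LYP-D3(BJ)/def2-SVP in the gas phase. The list closes with a barrier that comes to 18.9 kcal/mol in electronic energy above the separated molecules at ωB97M-V/def2-TZVP//B3LYP-D3(BJ)/def2-SVP in the gas phase.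

The two ends of the step are treated in the same order of levels. For the passage from the separate partners to the bicyclic product, the geometry's own level returns a reaction energy that comes to -33.9 kcal/mol in electronic energy between the separate, relaxed molecules of the two sides at B3LYP-D3(BJ)/def2-SVP in the gas phase. The change of basis set gives a reaction energy that comes to -37.2 kcal/mol in electronic energy between the separate, relaxed molecules of the two sides at B3LYP-D3(BJ)/6-31G(d)//B3LYP-D3(BJ)/def2-SVP in the gas phase. The next level yields a reaction energy that comes to -38.4 kcal/mol in electronic energy between the separate, relaxed molecules of the two sides at PBE0-D3(BJ)/def2-TZVP//B3LYP-D3(BJ)/def2-SVP in the gas phase. Then comes a reaction energy that comes to -36.1 kcal/mol in electronic energy between the separate, relaxed molecules of the two sides at M06-2X/def2-TZVP//B3LYP-D3(BJ)/def2-SVP in the gas phase. The calculation continues with a reaction energy that comes to -37.1 kcal/mol in electronic energy between the separate, relaxed molecules of the two sides at ωB97X-D/def2-TZVP//B3LYP-D3(BJ)/def2-SVP in the gas phase. The last entry is a reaction energy that comes to -40.6 kcal/mol in electronic energy between the separate, relaxed molecules of the two sides at ωB97M-V/def2-TZVP//B3LYP-D3(BJ)/def2-SVP in the gas phase.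

How far, then, does each barrier stand from the one at the geometry's own level? Set against B3LYP-D3(BJ)/def2-SVP, B3LYP-D3(BJ)/6-31G(d)//B3LYP-D3(BJ)/def2-SVP lowers the barrier, counted from the separated molecules, by 1.2 kcal/mol; both barriers are in electronic energy in the gas phase. Next, set against B3LYP-D3(BJ)/def2-SVP, PBE0-D3(BJ)/def2-TZVP//B3LYP-D3(BJ)/def2-SVP raises the barrier, counted from the separated molecules, by 2.4 kcal/mol; both barriers are in electronic energy in the gas phase. Then, set against B3LYP-D3(BJ)/def2-SVP, M06-2X/def2-TZVP//B3LYP-D3(BJ)/def2-SVP raises the barrier, counted from the separated molecules, by 6.2 kcal/mol; both barriers are in electronic energy in the gas phase. In the following case, set against B3LYP-D3(BJ)/def2-SVP, ωB97X-D/def2-TZVP//B3LYP-D3(BJ)/def2-SVP raises the barrier, counted from the separated molecules, by 6.2 kcal/mol; both barriers are in electronic energy in the gas phase. Finally, set against B3LYP-D3(BJ)/def2-SVP, ωB97M-V/def2-TZVP//B3LYP-D3(BJ)/def2-SVP raises the barrier, counted from the separated molecules, by 4.3 kcal/mol; both barriers are in electronic energy in the gas phase.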